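A: On seeing the structures, the forecaster thought of an alkyl shift within one molecule. The reactant is `[CH2:1]=[C:3]([NH2:6])[C:8](=O)[O:7][CH2:9]C` and the product is `C[CH2:9][CH2:1][C:3](=[NH2+:6])[C:8](=[O:7])[O-]`. C9-O7 breaks and C9-C1 forms, so the ethyl group leaves the ester oxygen and ends up on the methylene carbon.

B: And the drawn product carries a positive formal charge on N6 and a negative one on the carboxylate. What did the forecaster make of that?

A: The forecaster reasoned that the amino group would push electron density toward C1. It reasoned that C1 would then attack C9 with O7 as the leaving group. The forecaster argued that separated charges without any surrounding medium should place the product well above the reactant.

B: How did that feed into the barrier?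

A: The reacting atoms C9, O7, C8, C3 and C1 make a ring of five atoms at the transition state. The forecaster held that C9 would be attacked from the side of its leaving oxygen, and it reasoned that a primary carbon should find this costly. The forecaster expected the growing charge separation and the small ring to add to the cost, so a high barrier was expected.

B: And the look of the saddle point?

A: The forecaster reasoned that a product lying high should give a late transition state. It expected the breaking bond to be substantially stretched and the forming bond largely developed, and it guessed the forming bond would be a little longer than the breaking one.

B: Then the geometry. What separates C9 from its two partners?

A: The calculation gives lengths of 2.53 Å for C9-C1 and 2.28 Å for C9-O7 at the transition state.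

B: Before bond orders, say what is meant by them.

A: Here by bond order is meant the Wiberg bond order in the IAO basis, by charge the IAO charge, at B3LYP-D3(BJ)/def2-SVP on the data set's geometries. The calculation gives a C9-C1 bond order of 0.27 at the transition state and a C9-O7 bond order of 0.31. On how far each has come: C9-C1 has made 27% of its change in bond order, and C9-O7 has made 66% of its change in bond order.

B: Which gives what for the pair?

A: For the pair, on average the two forming and breaking bonds stand at 47% of their change in bond order. The calculation also gives a synchronicity of 0.58 at the transition state.

B: What of the bonds that carry the charge shift?

A: The calculation finds a C3-N6 bond order of 1.31 at the transition state, a C3-C1 bond order of 1.55 and a C8-O7 bond order of 1.38. The charges it gives are -0.39 e on C1, -0.05 e on C9 and -0.52 e on O7.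

B: Now the energies. State the convention.

A: In what comes next, energies are given in electronic energy at B3LYP-D3/TZVP in the gas phase, unless something else is named, and a barrier is counted from the reactant as the data set optimised it on its own. The energies are the RGD1 data set's own, at B3LYP-D3/TZVP; the set assigned the saddle point to this reaction with a trained classifier and reports no path followed from it at a DFT level; bond orders and charges are ours, at B3LYP-D3(BJ)/def2-SVP on the data set's geometries. The calculation gives a barrier of 63.8 kcal/mol in electronic energy at B3LYP-D3/TZVP in the gas phase (above the reactant as the data set optimised it on its own).

B: And the two sides against each other?

A: The calculation gives a reaction energy of 5.3 kcal/mol in electronic energy at B3LYP-D3/TZVP in the gas phase (between the molecules of the two sides, each as the data set optimised it on its own). For the back reaction it gives a 58.5 kcal/mol reverse barrier in electronic energy at B3LYP-D3/TZVP in the gas phase (above the product as the data set optimised it on its own).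

B: Take the guesses one at a time. The barrier?

A: On the height: the blind forecast of 52.0 kcal/mol for the barrier in electronic energy at B3LYP-D3/TZVP in the gas phase (above the reactant as the data set optimised it on its own) came out 11.8 kcal/mol too low.

B: The place of the saddle point?

A: On that, the blind forecast that the transition state would be late does not hold: the saddle point is central.

B: And the two lengths?

A: For the forming bond, the blind forecast of 2.10 Å for C9-C1 at the transition state came out 0.43 Å too short. For the breaking bond, the forecast of 2.00 Å for C9-O7 came out 0.28 Å too short.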